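`[CH:3]#[N+:9][S-:2].C[C:8](C)=[N:7]CC#N`

Two methyl groups sit on C8, the carbon of the imine `C[C:8](C)=[N:7]CC#N`, and N7, its nitrogen, carries a methylene group that ends in a cyano group. The other partner, `[CH:3]#[N+:9][S-:2]`, is a chain of three heavy atoms. C3 bears one hydrogen and is triply bonded to N9, N9 carries a formal positive charge, and S2 at the other end of the chain carries a formal negative charge.

The whole step as drawn is `[CH:3]#[N+:9][S-:2].C[C:8](C)=[N:7]CC#N>>C[C:8]1(C)[S:2][N:9]=[CH:3][N:7]1CC#N`. The step drawn here, read from left to right, is a 1,3-dipolar cycloaddition of a nitrile sulfide to an imine. The product `C[C:8]1(C)[S:2][N:9]=[CH:3][N:7]1CC#N` holds a five-membered ring. Its members are S2, N9, C3, N7 and C8; the two methyl groups sit on C8, and the methylene group with its cyano group sits on N7. Two new bonds close this ring: C3-N7 and S2-C8. Each joins one end of the chain to one atom of the imine double bond. C3-N9 is drawn triple on the left of the arrow and double on the right, and N7-C8 is drawn double on the left and single on the right.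

The path runs from the complex of the two partners to that ring, and two conventions apply along it. Barriers are counted from the complex of the two partners; unless something else is named they are given in electronic energy, in the gas phase, at B3LYP-D3(BJ)/def2-SVP. Charges are IAO charges and bond orders are Wiberg bond orders in the IAO basis. Along the path the bonds change in one stage.

Where along the path does the transition state lie? The transition state comes at 23% of the stretch of the path in which the bonds change. And how far have the bond changes come there? Judged by how far the bond changes have come at the transition state, 23% on average (under 40% early, over 60% late), the transition state is early; the per cent of the stretch says where it lies on the way, which is another measure.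

How high does this saddle point stand? The calculation finds a barrier in electronic energy above the complex of the two partners at B3LYP-D3(BJ)/def2-SVP in the gas phase that comes to 12.1 kcal/mol. Beside it stands a barrier in electronic energy above the complex of the two partners at ωB97M-V/def2-TZVP//B3LYP-D3(BJ)/def2-SVP in the gas phase that comes to 15.6 kcal/mol.

The atoms to look at there are C3 and N7 on one side of the forming ring, S2 and C8 on the other. What separates each of these two pairs at the saddle point? At 23% of the stretch of the path in which the bonds change the electronic energy at B3LYP-D3(BJ)/def2-SVP in the gas phase is 12.1 kcal/mol above the complex of the two partners, with C3-N7 at 2.04 Å (bond order 0.33), S2-C8 at 2.98 Å (0.16).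

The same two pairs of atoms carry the story onward, with C8 still bearing its two methyl groups. How close do S2 and C8 stand, and C3 and N7, toward the close of the stretch? At 99% of that stretch the energy is -26.6 kcal/mol, with C3-N7 at 1.42 Å (bond order 1.05), S2-C8 at 1.90 Å (0.90). At 99% of that stretch the path is not yet at its end: the energy there lies 5.6 kcal/mol above the minimum at the product end of the path. For the whole step the calculation gives a reaction energy in electronic energy between the minima at the two ends of the path at B3LYP-D3(BJ)/def2-SVP in the gas phase that comes to -32.2 kcal/mol.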